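Here is all you get to reason from: `c1(O)c(C(c2c(CO)[c:6]([cH:3][cH:7]c2)OC)=O)c2c(cc1)C[C@](O)(C)CC2=O.[CH3:9]>>c1c(c(C(=O)C2=C([C:6]([C@@H:3]([CH:7]=C2)[CH3:9])OC)CO)c2c(C[C@](CC2=O)(O)C)c1)O`. The forecaster reasoned that C3 would turn from flat to tetrahedral and that the ring would give up its aromatic stabilisation. The change drawn is an attack of a small carbon radical on a carbon of a six-membered aromatic ring. Read the drawing and you see that C3-C9 forms and that C3 keeps its hydrogen.

What should pay for the ring's loss? The forecaster argued that the new carbon-carbon bond would repay only part of it and that the step should be modestly exothermic, but the first claim is mistaken: in an exothermic addition the new bond more than repays the loss. Would the substituents matter? The forecaster expected the unpaired electron to spread over C6, C7 and the ring carbon para to C3. The forecaster thought the carbonyl group on that para carbon would give the main stabilisation, and it thought the methoxy group on C6 should add a small further amount through its lone pair. The forecaster pictured the methyl radical as close to neutral in polarity, and it judged the acyl-substituted ring to be slightly more receptive than plain benzene.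

So how high should you put the barrier? The forecaster expected an electronic barrier slightly below that of an unactivated benzene ring. The forecaster reasoned that bringing two separate species together would cost translational and rotational entropy, and that new low-frequency modes in the transition state would repay only part of that cost. And the geometry? The forecaster reasoned that an exothermic step should have an early transition state, with the forming C3-C9 bond long.

Now you can turn to the calculation: the zero is the separate molecules, with gas-phase free energy (298 K, 1 atm, Grimme's treatment of low modes). Behind both energies and geometries stands OrbMol v2, which is a neural network potential.

How high is the climb, then? The calculation shows a barrier that comes to 18.1 kcal/mol. The blind guess of 16.0 kcal/mol for the barrier turned out 2.1 kcal/mol too low. For the step as a whole, you have a -6.0 kcal/mol reaction energy between the separate, relaxed molecules of both sides. The path was followed from one initial conformer.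

Next, look at the two ring bonds at C3. One of them shows C6-C3 at 1.39 Å at the reactant end, C6-C3 measuring 1.42 Å at the saddle and C6-C3 measuring 1.50 Å at the product end. The other shows C3-C7 measuring 1.39 Å at the start of the path, C3-C7 measuring 1.41 Å in the transition state and C3-C7 measuring 1.49 Å at the path's product end.

What about the new bond? The computed structures give C3-C9 measuring 1.55 Å at the end of the path and C3-C9 measuring 2.20 Å in the transition structure. The guess of 2.30 Å for C3-C9 ended up 0.10 Å too long. The potential was trained to match ωB97M-V in def2-TZVPD. A shift fitted to DFT on similar steps raised the energy of the separated reactants by four tenths of a kcal/mol.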